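`Cl[C:5]#[N+:2][O-:6].COC(=O)[C:8]1=[CH:3]C(=O)C=CC1=O>>COC(=O)[C@@:8]12C(=O)C=CC(=O)[C@@H:3]1[O:6][N:2]=[C:5]2Cl`

`Cl[C:5]#[N+:2][O-:6].O=C1C=CC(=O)[CH:3]=[C:8]1Cl>>O=C1C=CC(=O)[C@H:3]2[O:6][N:2]=[C:5](Cl)[C@@:8]12Cl`

Each of the two reactions drawn here, read from left to right, is a 1,3-dipolar cycloaddition of a nitrile oxide to an alkene.

Both reactions use the same nitrile oxide, in which C5 carries a chlorine atom and is triply bonded to N2, and N2 carries O6. The formal charges are plus on N2 and minus on O6. The alkene partner in both is a para-quinone, a six-membered ring with two carbonyl groups opposite each other and two ring double bonds, of which C8-C3 is the one that reacts. C3 carries a hydrogen atom in both. In both reactions two bonds form, C5-C8 and O6-C3, and no bond breaks as drawn. C8-C3 drops to a single bond. C5-N2 is drawn triple in the nitrile oxide and double in the product. The one group that is changed sits on C8: the methoxycarbonyl member has an ester group there, joined through its carbonyl carbon, and the chloro member has a chlorine atom. This group therefore stands directly on an atom that gains a bond. The other ring double bond and both ring carbonyl groups stay as drawn. Each product is bicyclic: a new five-membered ring of C3, O6, N2, C5 and C8 is fused to the six-membered ring along C8-C3. C5 keeps its chlorine atom, and C8 carries the varied group beside its bonds to C3, C5 and a ring carbonyl carbon.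

One set of geometries, from B3LYP-D3(BJ)/def2-SVP, serves both levels; both members' barriers are counted from the separated molecules; all barriers here are electronic energies in the gas phase; two barriers that lie 1.0 kcal/mol or less apart count as too close to call.

At M06-2X/def2-TZVP the barrier is 9.3 kcal/mol for the methoxycarbonyl member and 13.0 kcal/mol for the chloro member: the two lie 3.7 kcal/mol apart, and the methoxycarbonyl member has the lower barrier.

For the methoxycarbonyl member the barrier at ωB97M-V/def2-TZVP is 5.4 kcal/mol, for the chloro member it is 8.9 kcal/mol, a gap of 3.5 kcal/mol with the methoxycarbonyl member as the lower.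

From M06-2X/def2-TZVP to ωB97M-V/def2-TZVP the methoxycarbonyl member's barrier moves by -3.9 kcal/mol and the chloro member's by -4.1 kcal/mol; the gap, the chloro member's barrier less the methoxycarbonyl member's, goes from +3.7 kcal/mol to +3.5 kcal/mol: a move of 0.2 kcal/mol.

Taking the counted pairs of the class together, 865 pairs of 961 reactions, a gap moves by 0.2 kcal/mol in the median where a barrier moves by 3.1 kcal/mol (sizes alone), and by 0.6 kcal/mol or less in eight pairs of ten; the order that is called at M06-2X/def2-TZVP, in 479 pairs, stands at ωB97M-V/def2-TZVP in 462, is turned round in none and is too close to call in 17; the count takes in this pair too.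

For a further pair of this class, carry the gap over from M06-2X/def2-TZVP to ωB97M-V/def2-TZVP unchanged and allow 0.6 kcal/mol, which covers eight cases of ten; the barriers themselves move at least twice as far: 3.1 kcal/mol in the median against 0.2 kcal/mol; none of these numbers says how accurate either level is.

This pair's gap moves by 0.2 kcal/mol, within the allowance of 0.6 kcal/mol; the order of the two holds, with the methoxycarbonyl member the lower at M06-2X/def2-TZVP as at ωB97M-V/def2-TZVP.

How often such an estimate holds was counted on some computed cases of the class; for further cases it may hold less often.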